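In `C/[N+:2]([O-:4])=[CH:6]/c1ccccc1Cl.FC(F)(F)[C:1]#[CH:5]>>C[N:2]1[O:4][CH:5]=[C:1](C(F)(F)F)[C@H:6]1c1ccccc1Cl`, a methyl group sits on N2, which also bears O4 and is joined by a double bond to C6. C6 carries one hydrogen and a phenyl ring with a chlorine on the ring carbon next to the point of attachment. N2 has a formal positive charge and O4 a formal negative charge: this molecule is a nitrone, with O4, N2 and C6 as its three-atom unit. The partner is a terminal alkyne, in which C5 carries a hydrogen and C1 carries a trifluoromethyl group. The alkyne adds across the two ends of the nitrone's three-atom unit. C6-C1 forms between the nitrone's carbon and the substituted carbon of the alkyne, and O4-C5 forms between the nitrone's oxygen and the alkyne's terminal carbon. In the same step, C6-N2 drops to a single bond and the triple bond C1-C5 drops to a double bond. The product holds a new ring of five atoms and carries no formal charges. C6 is now a stereocentre, bearing its hydrogen, the chlorinated phenyl ring, N2 and C1.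

A card (a summary in numbers, counted over reactions of one class) of this reaction's class rests on 43 reactions that we have computed ourselves; each is, as drawn, a 1,3-dipolar cycloaddition of a nitrone to an alkyne; they all pair a nitrone with a terminal alkyne; where a reaction has more than one path, the card counts the one that bonds the substituted carbon of the alkyne to the carbon end of the dipole. The card's members are told apart by the group on the nitrone's carbon and the group on the triple bond; no other drawn feature differs among them. The setting: electronic energy, ωB97M-V/def2-TZVP//B3LYP-D3(BJ)/def2-SVP, the gas phase; a barrier is measured from the separated molecules. From 7.8 kcal/mol to 16.5 kcal/mol run the middle eight tenths of the card's barriers; the median of all is 9.8 kcal/mol. The card checks itself: one member is left out and estimated by the median of the rest, and so each in turn; the mean miss is 2.6 kcal/mol, and for 53% of the members the estimate comes within two kcal/mol. Left out in its turn, this reaction is given 9.9 kcal/mol. This reaction's calculated barrier is 9.2 kcal/mol. This barrier lies inside the span in which eight of ten of the card's barriers lie. By 0.7 kcal/mol the estimate is too high: a miss smaller than the card's mean error, 2.6 kcal/mol. At the saddle point, for C6-C1 the card's middle eight tenths run from 2.22 Å to 2.32 Å, the card's estimate is 2.25 Å, the calculated length 2.30 Å; for O4-C5 the card's middle eight tenths run from 1.95 Å to 2.09 Å, the card's estimate is 2.02 Å, the calculated length 1.98 Å.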